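Start with a ring of six atoms, the reacting atoms at the saddle point of this reaction: `COC(=O)[C@@H:3]([CH3:1])[O:2][CH:6]=[O:7]>>COC(=O)[CH:3]=[CH2:1].[O:2]=[CH:6][OH:7]`. As drawn, from left to right, this step is an ester pyrolysis (syn elimination of an acid from a carboxylic or carbonic ester).

Which atoms are they? At the saddle point you go round the ring through C1, C3, O2, C6, O7 and H1, then back to C1.

Now the molecules. What is the reactant? It is the formate ester of methyl lactate, and C3 is its stereocentre. What does C3 carry? Four things: a hydrogen, the methyl ester group, the methyl carbon C1 and the oxygen O2. C1 bears three hydrogens, and H1 is one of them. O2 links C3 to the formyl carbon C6, which bears a hydrogen of its own and the carbonyl oxygen O7. The methyl ester group on C3 stands outside the ring of reacting atoms, and none of its bonds changes.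

Which bonds do change? Take the hydrogen H1. The H1-C1 bond breaks and the H1-O7 bond forms: H1 passes from the methyl carbon to the carbonyl oxygen of the formate. What happens on the other side of the ring? The C3-O2 bond breaks, and this parts the formate unit from the carbon skeleton. Three further bonds change their order: C1-C3 rises to a double bond, O2-C6 rises to a double bond, and C6-O7 drops to a single bond.

What do you have at the end? Two molecules, methyl acrylate and formic acid. The acrylate has a new carbon-carbon double bond, with C1 as its methylene end and C3 bearing one hydrogen and the methyl ester group, no longer a stereocentre. In the acid, O7 bears the former H1 and O2 is the carbonyl oxygen.

B3LYP-D3(BJ)/def2-SVP for energies, geometries and harmonic frequencies alike, an ideal gas at 298.15 K and 1 atm; in this class one molecule passes through the saddle point, and barriers count from the reactant at its lowest located minimum. Added here are the changes in zero-point energy and thermal enthalpy and the entropy term, which is minus the temperature times the change in entropy. This reaction's barrier: 48.3 kcal/mol in electronic energy, 44.1 kcal/mol in free energy; the correction is -4.2 kcal/mol. In the 208 reactions counted for this class the median correction is -4.8 kcal/mol, four in five from -5.8 kcal/mol to -3.8 kcal/mol; here it lies inside that range. What to try on a further reaction of the class: take off 4.8 kcal/mol, allow a margin of 1.0 kcal/mol; at least four cases in five stayed inside that. Here: 43.5 kcal/mol with the median correction, 44.1 kcal/mol by the calculation: 0.6 kcal/mol apart, inside the margin.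

How often such an estimate holds was counted on some computed cases of the class; for further cases it may hold less often.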